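Take this step and look first at the bond that forms and the bond that breaks: `[Pd+:5](<-[P:3](C(C)(C)C)(C(C)(C)C)C(C)(C)C)(<-[OH:6][B-:1](O)([c:4]1cccs1)O)[c:2]1nc2ccccc2cc1[C@H](c1sccc1)OCc1ccc(cc1)F>>[Pd:5](<-[OH:6][B:1](O)O)(<-[P:3](C(C)(C)C)(C(C)(C)C)C(C)(C)C)([c:4]1sccc1)[c:2]1nc2c(cc1[C@@H](OCc1ccc(cc1)F)c1sccc1)cccc2`. C4 leaves B1 for Pd5. A neural network potential named OrbMol v2 produced both geometries and energies. What are you looking at? The step is the transmetalation of an aryl boronate to palladium.

What sits on palladium? Pd5 carries tri-tert-butylphosphine through P3. Pd5 also holds C2, the quinoline carbon next to the ring nitrogen, and O6, a hydroxyl oxygen of the boronate. On the quinoline carbon beside C2 you find a stereocentre carrying a thiophene ring and an oxygen, and that oxygen leads on to a fluorobenzyl group. What sits on boron? B1 carries its hydroxyl groups and a thiophene ring, attached through C4, the ring carbon next to sulfur. That thiophene is the group that moves. In the end form, B1 keeps all its oxygens and stays on Pd5 through O6.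

Does anything link C4 to palladium at the start? The drawing leaves it out, but C4 bridges B1 and Pd5 from the start. How do the atoms on Pd5 arrange themselves? At the transition state the four atoms on Pd5 pair off, C4 across from P3 and O6 across from C2.

Follow the moving carbon. At the start Pd5-C4 is 2.45 Å, at the transition state 2.18 Å, at the end 2.05 Å. C4-B1 goes from 1.65 Å at the start to 2.04 Å at the saddle. The angle C2-Pd5-C4 is 100° at the start, 85° at the saddle and 80° at the end. The angle C2-Pd5-O6 is 165° at the start, 163° at the transition state and 164° at the end. What happens at boron? The total of the angles between the oxygens at B1 reads 344° at the transition state, against 331° at the start and 360° at the end. And the phosphorus? At the transition state Pd5-P3 stands at 2.40 Å; it is 2.35 Å at the start and 2.46 Å at the end. The potential was built to copy ωB97M-V with def2-TZVPD.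

What does the climb cost? Gas-phase electronic energy is meant, counted from the starting form, where nothing else is named. You read a saddle point 11.6 kcal/mol above the start in electronic energy, and beside it a barrier of 11.5 kcal/mol in free energy at 298 K, low modes treated after Grimme. One starting conformer underlies the barrier. The second minimum sits 2.8 kcal/mol below the first in electronic energy. You also read 14.4 kcal/mol in electronic energy for the reverse step. In free energy at 298 K the end lies at -3.5 kcal/mol against the start. Where does this walk begin and end? Only this step of the coupling was computed, starting from the bound boronate.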